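What happens to the bonds in this step, and how far does its barrier depend on the kind of calculation?

Start with the groups on the reacting atoms, which can be read straight off the drawing: `C/[C:5](O)=[CH:1]\[CH:2](C)[C:4](N)=O>>C[C:5]1(O)[CH:1]([C:4](N)=O)[CH:2]1C`. Its class: steps of two public data sets, computed anew, in which bonds between the same elements form, break and change their order in the same pattern.

Take the reactant along its chain. C5 carries a hydroxyl group and a methyl group, and a double bond joins it to C1, which carries one hydrogen. A hydroxyl group on a carbon-carbon double bond marks this molecule as an enol. C1 is bonded to C2, which carries one hydrogen, a methyl group and C4. C4 is the carbonyl carbon of a primary amide group: it bears a doubly bonded oxygen and an amino group. The four labelled carbons C5, C1, C2 and C4 are linked in that sequence, and the reactant has no ring.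

Four bonds change. C2-C4 breaks, which detaches the amide group from C2. C4-C1 forms. C2-C5 forms. C5-C1 drops to a single bond. Nothing enters or leaves, and no hydrogen changes its carbon, so the reactant and the product are isomers.

What is new in the product, `C[CH:2]1[CH:1]([C:4](N)=O)[C:5]1(C)O`, is a three-membered carbon ring of C1, C2 and C5. In that cyclopropane C1 bears the amide group and a hydrogen, C2 bears a methyl group and a hydrogen, and C5 bears the hydroxyl group and a methyl group. At the saddle point the reacting atoms form a ring of four atoms.

Both barriers are electronic energies in the gas phase, counted from the minimum at the reactant end of the path, on geometries from B3LYP-D3(BJ)/def2-SVP.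

85.3 kcal/mol at B3LYP/def2-SVP, 85.6 kcal/mol at B3LYP-D3(BJ)/def2-SVP: this step's barrier moves by +0.3 kcal/mol between the two.

That move has a median of -0.5 kcal/mol in its class (256 steps computed alike) and runs from -1.8 kcal/mol to +0.2 kcal/mol in eight of ten: this step lies over the upper end of that span.

The class's median move, -0.5 kcal/mol, is small: what counts on a next step of this class computed alike is the allowance: the barrier at B3LYP/def2-SVP with the median added came within 1.3 kcal/mol of the barrier at B3LYP-D3(BJ)/def2-SVP in eight of ten or more of these steps.

On this step itself 85.3 kcal/mol with the median added gives 84.8 kcal/mol, 0.8 kcal/mol from the 85.6 kcal/mol at B3LYP-D3(BJ)/def2-SVP: within that allowance; that allowance is the span's longer side: a step can lie beyond the nearer end of the span and within the allowance; without the median added the miss is 0.3 kcal/mol; this step is one of the 256 steps counted.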